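`FC(F)(F)c1cccc(C[S:9][O:6][CH2:3][C:5]#[CH:2])c1`

The ring to keep in view has five atoms, S9, O6, C3, C5 and C2, closed at the transition state by the contact between C2 and S9 in `FC(F)(F)c1cccc(C[S:9][O:6][CH2:3][C:5]#[CH:2])c1>>FC(F)(F)c1cccc(C[S@@:9]([CH:2]=[C:5]=[CH2:3])=[O:6])c1`. Start on the left of the arrow. The molecule is a sulfenate: S9 is a two-connected sulfur, holding O6 on one side and a benzylic methylene on the other. O6 carries a propargyl chain, with C3 as its methylene, C5 as the inner alkyne carbon and C2 as the terminal alkyne carbon, which holds one hydrogen. C3 has two hydrogens and no other substituent. The benzylic methylene stands on a benzene ring with a trifluoromethyl group meta to it. Now the changes. The new bond C2-S9 forms at the alkyne end of the chain, and C3-O6 breaks at the other end. C5-C3 rises to a double bond, C2-C5 drops to a double bond, and O6-S9 rises to a double bond. New in the product: an allene running C2, C5, C3, with the sulfur on C2 and a bare methylene end at C3, and a sulfoxide at S9, drawn with one defined configuration at sulfur. A card (the numbers of one class's reactions, counted together) of this reaction's class rests on 38 reactions that we have computed ourselves; each is, as drawn, a [2,3]-sigmatropic rearrangement of a propargylic sulfenate to an allenyl sulfoxide; all of them start from a prop-2-ynyl sulfenate whose sulfur stands on a CH2 group. The level is ωB97M-V/def2-TZVP//B3LYP-D3(BJ)/def2-SVP in the gas phase, the energies are electronic, and a barrier counts from the minimum at the reactant end of the path. The card's barriers: median 23.1 kcal/mol; eight in ten from 22.3 kcal/mol to 24.0 kcal/mol. Estimating each member by the median of all the others gives a mean absolute error of 0.5 kcal/mol, and 100% of the members come out within two kcal/mol. The estimate for this reaction is 23.2 kcal/mol: the median of the members beside it. For this reaction the calculation gives a barrier of 23.1 kcal/mol. The range of eight in ten of the card's barriers has this one inside it. Estimate and calculation lie 0.1 kcal/mol apart, the estimate too high; on the mean the card errs by 0.5 kcal/mol, so this miss is the smaller. At the saddle point, for C2-S9 the card's middle eight tenths run from 2.27 Å to 2.37 Å, the card's estimate is 2.31 Å, the calculated length 2.36 Å; for C3-O6 the card's middle eight tenths run from 1.83 Å to 1.94 Å, the card's estimate is 1.87 Å, the calculated length 1.86 Å.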